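What the forecaster could see was a drawing: the structures on both sides, the two bonds marked to break, the level and the medium. What it could not see was any number of the calculation, neither an energy nor a distance.

The step as drawn is `CC(C)[C@@H]1[C@@H]([N+](=O)[O-])[C@:5]2(C)[N:6]=[N:2][C@H:9]1[N:4]=[N:7]2>>CC(C)[C@@H]1[C@@H]([N+](=O)[O-])[C:5](C)=[N:6][N:2]=[CH:9]1.[N:4]#[N:7]`. The step drawn here, read from left to right, is a retro-Diels-Alder loss of dinitrogen from the bicyclic adduct of an azine and an alkene.

On the left side, C5 and C9 are the two bridgehead carbons of a cage. Three bridges join them: the azo bridge of N6 and N2, the azo bridge of N7 and N4, and a saturated bridge of two carbons. The carbon next to C5 carries the nitro group, and the carbon next to C9 carries the isopropyl group. C5 also bears a methyl group, while C9 bears a hydrogen. C5-N7 and N4-C9 break, so N7 and N4 leave as dinitrogen. The other azo bridge stays behind in a six-membered ring, in which C5-N6 and C9-N2 are drawn double and N2-N6 is drawn single.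

The forecaster reasoned that the triple bond of free dinitrogen and the conjugated azine in the product would give the step a large driving force. The forecaster concluded that such a step should have an early transition state resembling the reactant. The two breaking bonds should then be stretched only moderately beyond normal single-bond lengths. The forecaster expected a barrier clearly lower than for a cage lacking a second azo bridge, because the remaining azo group should lend the developing diene some conjugative stabilization. The forecaster expected C5-N7 to be the longer of the two breaking bonds, because the methyl group should stabilize the radical-like or cationic character developing at C5.

Now to the calculation, where the level is ωB97M-V/def2-TZVP//B3LYP-D3(BJ)/def2-SVP in the gas phase and the energies are given in enthalpy, unless something else is named; a barrier is counted from the reactant at its lowest located minimum. Between the two ends of the step stands a -38.7 kcal/mol reaction energy in enthalpy between the separate, relaxed molecules of the two sides at ωB97M-V/def2-TZVP//B3LYP-D3(BJ)/def2-SVP in the gas phase. The path has a single stage. For the climb to the saddle point the calculation gives a barrier in enthalpy above the reactant at its lowest located minimum at ωB97M-V/def2-TZVP//B3LYP-D3(BJ)/def2-SVP in the gas phase that comes to 9.6 kcal/mol. The blind forecast of 23.0 kcal/mol for the barrier in enthalpy above the reactant at its lowest located minimum at ωB97M-V/def2-TZVP//B3LYP-D3(BJ)/def2-SVP in the gas phase lies 13.4 kcal/mol over the calculated value.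

The geometry comes next. The cage starts with a C5-N7 distance of 1.49 Å at the reactant end of the path and an N4-C9 distance of 1.48 Å. At the saddle point the optimised structure has a C5-N7 distance of 1.83 Å at the transition state. The forecast of 2.20 Å for C5-N7 is 0.37 Å longer than the calculated value. The other breaking bond stands at an N4-C9 distance of 1.78 Å. The forecast of 2.05 Å for N4-C9 is 0.27 Å longer than the calculated value.

By bond order is meant the Wiberg bond order in the IAO basis, by charge the IAO charge, at B3LYP-D3(BJ)/def2-SVP. How far have the bonds come at the saddle point? The two breaking bonds appear as C5-N7 with a bond order of 0.55 at the transition state and N4-C9 with a bond order of 0.59. Within the ring the calculation has C5-N6 with a bond order of 1.25, C9-N2 with a bond order of 1.26 and N2-N6 with a bond order of 1.55. The pair that departs as dinitrogen carries N7-N4 with a bond order of 2.34. C5-N7 stands at 42% of its change in bond order, and N4-C9 stands at 39% of its change in bond order. C5-N7 and N4-C9 are about equally far along at the transition state. On average the two breaking bonds stand at 41% of their change in bond order at the transition state. Concerning the place of the saddle point on the path, the blind forecast that the transition state would be early does not hold: the transition state is central.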